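What could the forecaster see, and what stayed hidden from it? It saw a drawing and the list of bonds that change, and it had no computed number of any kind. The step as drawn is `C=[C:9]1[O:1][C:5](=O)[C@:4]1(C)c1ccoc1>>C=[C:9]=[O:1].C[C:4](c1ccoc1)=[C:5]=O`. The step drawn here, read from left to right, is a [2+2] cycloreversion of a 4-alkylidene beta-lactone to two ketenes.

Start with what the drawing itself gives. The reactant is built on a four-membered ring. Its members are C9, O1, C5 and C4. C9 carries the exocyclic methylene, C5 carries the carbonyl oxygen, and C4 carries a methyl group and a furyl group. The two bonds that break are C4-C9 and C5-O1. On the product side, C9 and O1 remain joined in the parent ketene, `C=[C:9]=[O:1]`. C4 and C5 remain joined in the second ketene, `C[C:4](=[C:5]=O)c1ccoc1`, which keeps the methyl and furyl groups. As drawn, C4-C5 rises to a double bond and O1-C9 rises to a double bond.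

Three questions open up at this point: how long the breaking bonds are at the top of the path, how close that point stands to the products, and how much energy it costs to get there. The drawing settles none of them, so the forecaster had to argue. The forecaster reasoned that C5-O1 was the weaker and more polar of the two breaking bonds. It reasoned that this bond should run ahead and that C4-C9 should lag yet be clearly stretched. The carbon-carbon distance at the saddle point should be the shorter of the two. Opening the small ring should lower the barrier, and the furyl group on the emerging ketene should help. The forecaster reasoned that two strong bonds would still have to be largely undone. The forecaster judged the fragmentation endothermic, and it expected that to push the transition state toward the product side. The forecaster expected a late transition state.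

Now the test, one quantity at a time. How long is C4-C9 at each end of the climb? The calculation has C4-C9 at 1.53 Å at the reactant end of the path and C4-C9 at 1.77 Å at the transition state. The forecast of 2.00 Å for C4-C9 is 0.23 Å longer than the calculated value.

The same question goes to the carbon-oxygen bond. The optimised structures have C5-O1 at 1.39 Å at the reactant end of the path and C5-O1 at 2.34 Å at the transition state. The forecast of 2.20 Å for C5-O1 is 0.14 Å shorter than the calculated value and counts as a hit.

Lengths alone leave open how much of each bond is still there. For that question, the bond orders are of Wiberg's kind, in the IAO basis and the charges are IAO charges, at B3LYP-D3(BJ)/def2-SVP. The computed structure has a bond order of 0.58 for C4-C9 at the transition state and a bond order of 0.14 for C5-O1. The bonds inside the emerging ketenes need checking as well, and here the structure has a bond order of 1.18 for C4-C5 and a bond order of 1.49 for O1-C9. How far has each breaking bond travelled? C4-C9 has covered 40% of the way to its product bond order, and C5-O1 has covered 86% of the way to its product bond order. On average the two breaking bonds stand at 63% of their change in bond order. Where on the path does that place the transition state? The blind forecast that the transition state would be late holds: the transition state is late.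

How many stages does the path have, and in what sequence do the bonds move? The path has a single stage, and along the path C4-C9 lags behind C5-O1.

What happens to the charges on the atoms of the carbon-oxygen bond? The computed structures carry a charge of -0.33 e on O1 at the reactant end of the path and a charge of -0.52 e on O1 at the transition state. For the carbon partner they carry a charge of 0.52 e on C5 at the reactant end of the path and a charge of 0.54 e on C5 at the transition state.

What remains is the energy, which only the calculation can supply. For this last question, energies are given in enthalpy at ωB97X-D/def2-TZVP//B3LYP-D3(BJ)/def2-SVP in the gas phase, unless something else is named, and a barrier is counted from the minimum at the reactant end of the path. What separates the two ends of the path? The calculation yields a reaction energy of 20.5 kcal/mol in enthalpy between the minima at the two ends of the path at ωB97X-D/def2-TZVP//B3LYP-D3(BJ)/def2-SVP in the gas phase. And how high is the pass between them? The climb comes out as a 46.9 kcal/mol barrier in enthalpy above the minimum at the reactant end of the path at ωB97X-D/def2-TZVP//B3LYP-D3(BJ)/def2-SVP in the gas phase. The blind forecast of 44.0 kcal/mol for the barrier in enthalpy above the minimum at the reactant end of the path at ωB97X-D/def2-TZVP//B3LYP-D3(BJ)/def2-SVP in the gas phase lies 2.9 kcal/mol under the calculated value.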